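Bonds to make in `CC(C)/[CH:1]=[S+:8]/[O-:3].CO/[CH:5]=[CH:4]/C>>CO[C@@H:5]1[C@H:1](C(C)C)[S:8][O:3][C@H:4]1C`: C1-C5 and O3-C4. Nothing is drawn as breaking outright. C1-S8 drops to a single bond, and C5-C4 drops to a single bond. Reading the drawing: C1 carries the isopropyl group and one hydrogen, S8 has the formal plus charge and O3 the formal minus charge. On the alkene, C5 bears the methoxy group and C4 bears the methyl group. In the product, C1 is joined to C5 and O3 to C4, so a ring closes through C1, S8, O3, C4 and C5: five atoms, with sulfur and oxygen neighbours and both formal charges gone.

As drawn, from left to right, this step is a 1,3-dipolar cycloaddition of a sulfine (a thiocarbonyl oxide) to an alkene.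

This sulfine has two forms, and this step starts from the one with the larger group on carbon across from the oxygen; its barrier and reaction energy count from that form alone.

At the saddle point the reacting atoms form a ring of five atoms, and the shape is exo. Endo and exo go by the alkene's methyl group here, and not by its ether group. Open points for later me: how high is that saddle point? Is "the barrier" one number, or does it move when the level changes on the same geometries? What does a continuum medium do to it? And where does the step end up?

Conventions for everything below: the level is ωB97M-V/def2-TZVP//B3LYP-D3(BJ)/def2-SVP in the gas phase, the energies are given in electronic energy and a barrier is counted from the separated molecules, unless something else is named. The saddle point carries a barrier of 22.7 kcal/mol in electronic energy above the separated molecules at ωB97M-V/def2-TZVP//B3LYP-D3(BJ)/def2-SVP in the gas phase.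

Now the levels. Side by side, with the saddle point and the minima on both sides kept as optimised at B3LYP-D3(BJ)/def2-SVP, the barrier in electronic energy above the separated molecules in the gas phase comes to 10.4 kcal/mol at B3LYP-D3(BJ)/def2-SVP, 22.0 kcal/mol at B3LYP/6-31G(d), 20.4 kcal/mol at B3LYP-D3(BJ)/def2-TZVP, 22.5 kcal/mol at M06-2X/def2-TZVP and 22.7 kcal/mol at ωB97M-V/def2-TZVP. Each shift gets measured against the level of the geometry itself. Starting with the first comparison, from B3LYP-D3(BJ)/def2-SVP to B3LYP/6-31G(d)//B3LYP-D3(BJ)/def2-SVP the barrier, counted from the separated molecules, rises by 11.6 kcal/mol; both barriers are in electronic energy in the gas phase. Next, from B3LYP-D3(BJ)/def2-SVP to B3LYP-D3(BJ)/def2-TZVP//B3LYP-D3(BJ)/def2-SVP the barrier, counted from the separated molecules, rises by 10.0 kcal/mol; both barriers are in electronic energy in the gas phase. The third comparison: from B3LYP-D3(BJ)/def2-SVP to M06-2X/def2-TZVP//B3LYP-D3(BJ)/def2-SVP the barrier, counted from the separated molecules, rises by 12.1 kcal/mol; both barriers are in electronic energy in the gas phase.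

Solvent goes last, two solvents with two models each. At B3LYP-D3(BJ)/def2-SVP, in electronic energy, a conductor-like polarizable continuum model of acetonitrile in place of the gas phase raises the barrier, counted from the separated molecules, by 2.4 kcal/mol, and at B3LYP-D3(BJ)/def2-SVP, in electronic energy, the SMD (solvation model based on density) continuum model of acetonitrile in place of the gas phase raises the barrier, counted from the separated molecules, by 2.3 kcal/mol. For the other solvent, at B3LYP-D3(BJ)/def2-SVP, in electronic energy, a conductor-like polarizable continuum model of toluene in place of the gas phase raises the barrier, counted from the separated molecules, by 1.3 kcal/mol, and at B3LYP-D3(BJ)/def2-SVP, in electronic energy, the SMD (solvation model based on density) continuum model of toluene in place of the gas phase raises the barrier, counted from the separated molecules, by 1.9 kcal/mol.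

Last point, where the step leads. The step ends with a -24.4 kcal/mol reaction energy in electronic energy between the minima at the two ends of the path at ωB97M-V/def2-TZVP//B3LYP-D3(BJ)/def2-SVP in the gas phase. The path also shows a -29.7 kcal/mol reaction energy in electronic energy between the minima at the two ends of the path at B3LYP-D3(BJ)/def2-SVP in the gas phase.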